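`CO[C:5](=[O:7])[CH-:8][N+:1]#[C:3]c1ccncc1`

Start with what sits where. C8 carries the formal negative charge and one hydrogen, and it stands between N1 and C5. N1 carries the formal positive charge and is drawn triple to C3. C3 bears a pyridine ring. C5 is the carbon of the ester group: it has the methoxy group and the carbonyl oxygen O7.

The step as drawn: `CO[C:5](=[O:7])[CH-:8][N+:1]#[C:3]c1ccncc1>>CO[c:5]1[o:7][c:3](-c2ccncc2)[n:1][cH:8]1`.

As drawn, from left to right, this step is a ring closure of a C-acyl nitrile ylide to an oxazole.

The product is drawn with a five-membered ring. The new bond is C3-O7, which closes that ring. C5-O7 drops to a single bond, and C8-C5 gains double-bond character. C3-N1 is drawn triple on the left and stands inside the ring on the right.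

So what is open? How high is the saddle point between these two ends? Does that height stay one number when the kind of energy changes, and from where is it counted? And where does the step end?

Now a number for the height. Throughout these notes, unless the sentence names something else, read every energy as electronic energy at ωB97M-V/def2-TZVP on geometries from B3LYP-D3(BJ)/def2-SVP in the gas phase and every barrier as measured from the reactant at its lowest located minimum. The saddle point stands at a barrier that comes to 5.4 kcal/mol in electronic energy above the reactant at its lowest located minimum at ωB97M-V/def2-TZVP//B3LYP-D3(BJ)/def2-SVP in the gas phase.

Next, the kinds of energy, starting from that bare electronic value. With zero-point energy included, the calculation has a barrier that comes to 5.3 kcal/mol in electronic energy with zero-point energy above the reactant at its lowest located minimum at ωB97M-V/def2-TZVP//B3LYP-D3(BJ)/def2-SVP in the gas phase. Enthalpy comes next, with a barrier that comes to 4.7 kcal/mol in enthalpy above the reactant at its lowest located minimum at ωB97M-V/def2-TZVP//B3LYP-D3(BJ)/def2-SVP in the gas phase. Harmonic free energy brings a barrier that comes to 6.6 kcal/mol in free energy (harmonic, 1 atm) above the reactant at its lowest located minimum at ωB97M-V/def2-TZVP//B3LYP-D3(BJ)/def2-SVP in the gas phase. The geometry level has its own version of this comparison. There, at B3LYP-D3(BJ)/def2-SVP in the gas phase, free energy (harmonic, 1 atm) in place of electronic energy raises the barrier, counted from the reactant at its lowest located minimum, by 1.2 kcal/mol.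

Then the low modes. The treatment after Grimme gives each vibration an entropy between that of a harmonic oscillator and that of a free rotor, nearer the rotor the softer the vibration, while zero-point energy and enthalpy stay harmonic. With that treatment the saddle point stands at a barrier that comes to 6.1 kcal/mol in free energy (low modes after Grimme, 1 atm) above the reactant at its lowest located minimum at ωB97M-V/def2-TZVP//B3LYP-D3(BJ)/def2-SVP in the gas phase.

The standard state is the last item on this list. Harmonic free energy on the molar standard state gives a barrier that comes to 6.6 kcal/mol in free energy (harmonic, 1 M) above the reactant at its lowest located minimum at ωB97M-V/def2-TZVP//B3LYP-D3(BJ)/def2-SVP in the gas phase. The Grimme treatment on that standard state gives a barrier that comes to 6.1 kcal/mol in free energy (low modes after Grimme, 1 M) above the reactant at its lowest located minimum at ωB97M-V/def2-TZVP//B3LYP-D3(BJ)/def2-SVP in the gas phase.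

From where is all this counted? Up to here the zero was the reactant at its lowest located minimum. The path offers a second zero of its own, and from there the calculation has a barrier that comes to 5.4 kcal/mol in electronic energy above the minimum at the reactant end of the path at ωB97M-V/def2-TZVP//B3LYP-D3(BJ)/def2-SVP in the gas phase.

Where does the step lead? It has a reaction energy of -23.8 kcal/mol in electronic energy between the minima at the two ends of the path at B3LYP-D3(BJ)/def2-SVP in the gas phase. It shows a reaction energy of -30.6 kcal/mol in electronic energy between the minima at the two ends of the path at ωB97M-V/def2-TZVP//B3LYP-D3(BJ)/def2-SVP in the gas phase.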